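`C[C@H:5]1[N:9]=[N:1][CH2:3][CH:6]=[C:8]1C1OCCO1`

Which quantity moves along with the barrier when the one thing changed is the group on C8? I hold that question open and read the structures.

All six reactants share one ring of six atoms as drawn: C5, N9, N1, C3, C6 and C8. I take one member as my template: `C[C@H:5]1[N:9]=[N:1][CH2:3][CH:6]=[C:8]1C1OCCO1>>C/[CH:5]=[C:8](\C1OCCO1)[CH:6]=[CH2:3].[N:9]#[N:1]`. Two bonds break, C5-N9 and C3-N1. The two nitrogen atoms leave as `[N:9]#[N:1]`, and N1-N9 rises to a triple bond. The carbon skeleton remains as an open chain. In that chain C5-C8 rises to a double bond, C6-C3 rises to a double bond, and C8-C6 drops to a single bond. Every member runs through this same list of bonds, under the same labels.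

Now for what differs. There is one place to look, the group on C8. C8 is bonded directly to C5 and stands two bonds from C3. C8 carries no bond to nitrogen. I sort the members by the atom that joins the group to C8. Carbon does this in three of them: `C[C@H:5]1[N:9]=[N:1][CH2:3][CH:6]=[C:8]1C1OCCO1`, the (trimethylsilyl)methyl member `C[C@H:5]1[N:9]=[N:1][CH2:3][CH:6]=[C:8]1C[Si](C)(C)C` and the trifluoromethyl member `C[C@@H:5]1[N:9]=[N:1][CH2:3][CH:6]=[C:8]1C(F)(F)F`. Oxygen does it in the tert-butoxy member `C[C@@H:5]1[N:9]=[N:1][CH2:3][CH:6]=[C:8]1OC(C)(C)C`. A halogen sits directly on C8 in the chloro member `C[C@@H]1N=NCC=C1Cl` and the fluoro member `C[C@H]1N=NCC=C1F`. That gives me three groups, and I keep them.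

How high is each barrier? I need a convention for energies at this point: the level is ωB97M-V/def2-TZVP//B3LYP-D3(BJ)/def2-SVP in the gas phase and the energies are given in electronic energy, unless something else is named; a barrier is counted from the reactant at its lowest located minimum. I go through the members in pairs. I start with the two groups that hold oxygen atoms, one joined through carbon and one joined through oxygen. The barrier in electronic energy above the reactant at its lowest located minimum at ωB97M-V/def2-TZVP//B3LYP-D3(BJ)/def2-SVP in the gas phase for the tert-butoxy member, 13.6 kcal/mol, is higher than that for the 1,3-dioxolan-2-yl member, 12.5 kcal/mol. Then come two of the carbon-joined groups. The barrier in electronic energy above the reactant at its lowest located minimum at ωB97M-V/def2-TZVP//B3LYP-D3(BJ)/def2-SVP in the gas phase for the (trimethylsilyl)methyl member, 12.2 kcal/mol, and that for the trifluoromethyl member, 11.5 kcal/mol, are about the same. The two halogens are my last pair. The barrier in electronic energy above the reactant at its lowest located minimum at ωB97M-V/def2-TZVP//B3LYP-D3(BJ)/def2-SVP in the gas phase for the chloro member, 11.1 kcal/mol, and that for the fluoro member, 11.3 kcal/mol, are about the same. Across all six, the calculation gives a range of 2.5 kcal/mol between the lowest and the highest value of the barrier in electronic energy above the reactant at its lowest located minimum at ωB97M-V/def2-TZVP//B3LYP-D3(BJ)/def2-SVP in the gas phase in the series.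

I have the barriers. Now I take one other quantity at a time, and I begin with the energy of the whole reaction. I walk through the same three groups. The carbon-joined group opens with a reaction energy of -31.8 kcal/mol in electronic energy between the separate, relaxed molecules of the two sides at ωB97M-V/def2-TZVP//B3LYP-D3(BJ)/def2-SVP in the gas phase for the 1,3-dioxolan-2-yl member. Beside it stands a reaction energy of -35.7 kcal/mol in electronic energy between the separate, relaxed molecules of the two sides at ωB97M-V/def2-TZVP//B3LYP-D3(BJ)/def2-SVP in the gas phase for the (trimethylsilyl)methyl member. The third carbon-joined group comes with a reaction energy of -33.2 kcal/mol in electronic energy between the separate, relaxed molecules of the two sides at ωB97M-V/def2-TZVP//B3LYP-D3(BJ)/def2-SVP in the gas phase for the trifluoromethyl member. The oxygen-joined group has a reaction energy of -35.0 kcal/mol in electronic energy between the separate, relaxed molecules of the two sides at ωB97M-V/def2-TZVP//B3LYP-D3(BJ)/def2-SVP in the gas phase for the tert-butoxy member. One halogen gives a reaction energy of -38.3 kcal/mol in electronic energy between the separate, relaxed molecules of the two sides at ωB97M-V/def2-TZVP//B3LYP-D3(BJ)/def2-SVP in the gas phase for the chloro member. The other gives a reaction energy of -39.3 kcal/mol in electronic energy between the separate, relaxed molecules of the two sides at ωB97M-V/def2-TZVP//B3LYP-D3(BJ)/def2-SVP in the gas phase for the fluoro member. Does the reaction energy go along with the barrier here?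

Among the six members, in five of the seven pairs that differ in both, the lower barrier in electronic energy above the reactant at its lowest located minimum at ωB97M-V/def2-TZVP//B3LYP-D3(BJ)/def2-SVP in the gas phase goes with the lower reaction energy between the separate, relaxed molecules of the two sides, in the other two with the higher: the two do not go one way together; in one further pair the barrier differs though the reaction energy does not.

Now I turn to the saddle point itself and the two breaking bonds. Bond orders are Wiberg bond orders in the IAO basis, at B3LYP-D3(BJ)/def2-SVP. How far have they come? The transition state is early in all six members. I sample one carbon-joined group and one halogen. On average the two breaking bonds stand at 39% of their change in bond order at the transition state of the 1,3-dioxolan-2-yl member, and on average the two breaking bonds stand at 37% of their change in bond order at the transition state of the chloro member.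

Next question, and I commit to it: do C5-N9 and C3-N1 stand at equal distances, and how evenly do they go? I keep each member's numbers in one place. One optimised structure has C5-N9 at 1.85 Å and C3-N1 at 1.83 Å at the transition state of the 1,3-dioxolan-2-yl member, with a synchronicity of 0.98 at the transition state of the 1,3-dioxolan-2-yl member. The (trimethylsilyl)methyl group comes next, with C5-N9 at 1.85 Å and C3-N1 at 1.80 Å at the transition state of the (trimethylsilyl)methyl member and a synchronicity of 0.96 at the transition state of the (trimethylsilyl)methyl member. The last carbon-joined group has C5-N9 at 1.83 Å and C3-N1 at 1.83 Å at the transition state of the trifluoromethyl member, with a synchronicity of 1.00 at the transition state of the trifluoromethyl member. I move to the oxygen-joined group, which has C5-N9 at 1.87 Å and C3-N1 at 1.80 Å at the transition state of the tert-butoxy member, with a synchronicity of 0.95 at the transition state of the tert-butoxy member.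

That leaves the halogens. I take the chloro member on its own. C5-N9 at the transition state of the chloro member, 1.86 Å, is longer than C3-N1, 1.79 Å. At the transition state of the chloro member, C5-N9 and C3-N1 are about equally far along, and the calculation assigns a synchronicity of 0.96 at the transition state of the chloro member. I end with the fluoro member, where C5-N9 at the transition state of the fluoro member, 1.88 Å, is longer than C3-N1, 1.77 Å, and the calculation assigns a synchronicity of 0.91 at the transition state of the fluoro member.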